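What has to happen to the bonds in `C[C@@H:6]1[C:7](=[O:1])[CH2:8][CH:5]=[C:3]1c1ccc(Cl)cc1>>C/[CH:6]=[C:3](/c1ccc(Cl)cc1)[CH:5]=[CH2:8].[C-:7]#[O+:1]`, and how far is the reaction energy of that step corrected?

Start with the two bonds that have to break: C6-C7 and C8-C7, the two ring bonds of the carbonyl carbon C7. As drawn, from left to right, this step is a cheletropic loss of carbon monoxide from a cyclic ketone to a diene. On the left stands one molecule, a ketone in a five-membered ring that also carries one carbon-carbon double bond. On the right stand two molecules: an open-chain diene and carbon monoxide. C7 and O1 make up that carbon monoxide, where C7-O1 rises to a triple bond, drawn with a negative formal charge on C7 and a positive one on O1. The other four ring atoms, C6, C3, C5 and C8, make up the chain of the diene. Neither of the diene's double bonds joins atoms that were apart in the ketone: C6-C3 rises to a double bond and C5-C8 rises to a double bond, while C3-C5, the double bond of the ring, drops to a single bond. C6 carries a methyl group and a hydrogen and is a stereocentre in the ketone; that stereocentre is gone on the product side. C3 carries the para-chlorophenyl group, and C8 is a methylene carbon in the ring and the methylene end of the diene. As drawn, the methyl group on C6 and the para-chlorophenyl group on C3 stand trans across C6-C3.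

Everything here is at B3LYP-D3(BJ)/def2-SVP in the gas phase, the geometries and harmonic frequencies too; the class is one in which one molecule becomes two; the two reaction energies told here are taken between the separate, relaxed molecules of the two sides, as the product side's energy less the reactant side's. For this step the calculation gives a reaction energy of 31.6 kcal/mol in electronic energy and of 27.3 kcal/mol with zero-point energy: its correction is -4.3 kcal/mol. Every vibration keeps some energy even at absolute zero, its zero-point energy; one molecule ends as two, so some vibrations have turned into free motion, and the product side holds less zero-point energy. For the 8,144 computed steps of whatever class in which one molecule becomes two, the largest with 24 non-hydrogen atoms, the corrections have their median at -3.8 kcal/mol; -5.0 kcal/mol to -2.4 kcal/mol holds four in five; a step of an unknown class can go by this: take 3.8 kcal/mol off its electronic reaction energy, give or take 1.4 kcal/mol. -4.1 kcal/mol is the median correction of 454 counted steps of this one class; four in five of them lie from -4.3 kcal/mol to -3.8 kcal/mol; this step's own correction lies at the lower end of that range. Knowing the class sharpens the estimate: take 4.1 kcal/mol off the electronic reaction energy of a further step to reach the one with zero-point energy, margin 0.3 kcal/mol, as far as that range reaches from the median; it is the correction's spread that the margin measures: how accurate the reaction energy is at this level is another matter. On this step the coarser rule gives 27.8 kcal/mol against 27.3 kcal/mol computed: 0.5 kcal/mol apart, inside the coarser rule's margin of 1.4 kcal/mol. The class's rule yields 31.6 kcal/mol less 4.1 kcal/mol, that is 27.5 kcal/mol, and leaves 0.2 kcal/mol to the computed 27.3 kcal/mol: inside the class's margin of 0.3 kcal/mol; on this step the class's rule is the closer of the two. This step's electronic reaction energy is better taken from ωB97M-V/def2-TZVP, which on the same geometries gives +26.6 kcal/mol.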